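`C=C[C:9]1([O:4]O)[O:7][C:3]1(C)O`

Four atoms carry every change in this rearrangement, and at the saddle point they form a ring: C3, O4, C9 and O7. The reactant `C=C[C:9]1([O:4]O)[O:7][C:3]1(C)O` is an epoxide whose three-membered ring is made of C9, O7 and C3. C9 bears a vinyl group and the hydroperoxy group, attached through O4; C3 bears a methyl group and a hydroxyl group. In the product `C=C[C:9](=[O:7])[C:3](C)(O)[O:4]O` the hydroperoxy group stands on the neighbouring carbon and the epoxide is gone. Reading the two structures against each other, C9-O4 breaks, C3-O4 forms, C3-O7 breaks, and C9-O7 rises to a double bond, which leaves a ketone carbonyl next to the vinyl group. The whole event is written `C=C[C:9]1([O:4]O)[O:7][C:3]1(C)O>>C=C[C:9](=[O:7])[C:3](C)(O)[O:4]O`.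

The saddle point and the minima on either side of it were optimised at B3LYP-D3(BJ)/def2-SVP in the gas phase; the other two levels considered here are single points on those structures. What is open, then, is a matter of numbers. How high is the barrier for moving the hydroperoxy group across while the epoxide opens? How much does that number move when the level changes and the structures stay? As to conventions, the level is B3LYP-D3(BJ)/def2-SVP in the gas phase and the energies are given in electronic energy, unless something else is named; a barrier is counted from the minimum at the reactant end of the path.

The shifts come first, taken in the order of the levels' names. With the dispersion correction taken off, going from B3LYP-D3(BJ)/def2-SVP to B3LYP/def2-SVP//B3LYP-D3(BJ)/def2-SVP, in electronic energy in the gas phase, moves the barrier, counted from the minimum at the reactant end of the path, by 0.6 kcal/mol, which counts as about the same. For the remaining level the calculation finds that going from B3LYP-D3(BJ)/def2-SVP to M06-2X/def2-TZVP//B3LYP-D3(BJ)/def2-SVP, in electronic energy in the gas phase, raises the barrier, counted from the minimum at the reactant end of the path, by 7.7 kcal/mol. These two statements concern this saddle point alone, and they carry no verdict on which level is to be trusted.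

The barriers themselves stand in the same order: keeping the structures of the saddle point and of the minima on both sides as B3LYP-D3(BJ)/def2-SVP gave them, the barrier in electronic energy above the minimum at the reactant end of the path in the gas phase is 32.3 kcal/mol at B3LYP-D3(BJ)/def2-SVP, 32.9 kcal/mol at B3LYP/def2-SVP and 40.0 kcal/mol at M06-2X/def2-TZVP.

The reaction energies are a separate matter, again in the same order. At the geometry's own level the calculation gives a reaction energy of -24.4 kcal/mol in electronic energy between the minima at the two ends of the path at B3LYP-D3(BJ)/def2-SVP in the gas phase. Next comes a reaction energy of -23.6 kcal/mol in electronic energy between the minima at the two ends of the path at B3LYP/def2-SVP//B3LYP-D3(BJ)/def2-SVP in the gas phase. The third value obtained is a reaction energy of -20.7 kcal/mol in electronic energy between the minima at the two ends of the path at M06-2X/def2-TZVP//B3LYP-D3(BJ)/def2-SVP in the gas phase.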